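What sits on the reacting atoms, and what sits next to them? Here is the step as drawn: `COC(C[C@@:7]1([F:8])[N:4]=[N:9]1)OC>>COC(C[C:7][F:8])OC.[N:4]#[N:9]`. The step drawn here, read from left to right, is a loss of dinitrogen from a diazirine to a carbene.

Start with the reactant, `COC(C[C:7]1([F:8])[N:4]=[N:9]1)OC`. Which atom carries the change? C7 is a carbon with four neighbours: F8, N4, N9 and a methylene carbon. That methylene carbon links C7 to a carbon bearing two methoxy groups and one hydrogen. C7, N4 and N9 make up a three-membered ring, and N4 and N9 are joined inside it by a double bond. Which bonds break? Two of them: C7-N4 and C7-N9, the two ring bonds at C7. What becomes of the nitrogen atoms? N4 and N9 end up as one molecule, `[N:4]#[N:9]`, with N4-N9 drawn as a triple bond. And what remains at C7? In the other product, `COC(C[C:7][F:8])OC`, C7 has two neighbours, F8 and the methylene carbon.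

A barrier is counted from the reactant at its lowest located minimum; every structure stays as optimised in the gas phase; a solvent model changes the energy alone; every barrier here is an electronic energy at B3LYP-D3(BJ)/def2-SVP. This step's barrier stands at 37.5 kcal/mol in a conductor-like polarizable continuum model of acetonitrile and at 38.2 kcal/mol in the SMD (solvation model based on density) continuum model of acetonitrile, and the shift is +0.7 kcal/mol. Among the steps counted for the class, 105 in all, the barrier shifts by a median of +0.6 kcal/mol, in eight of ten steps by +0.1 kcal/mol to +1.0 kcal/mol; this step is one of the counted; it lies within that span. For a further step that belongs to this class, its barrier in the conductor-like model of acetonitrile plus 0.6 kcal/mol stands for the one in the SMD model of acetonitrile, in most cases within 0.5 kcal/mol, the farthest that the span runs from its median; the margin tells how well the one model's barrier can stand in for the other's, nothing on either model's accuracy; more than half of the median shift is margin here (0.5 kcal/mol of 0.6 kcal/mol): the direction carries to a further step, the size much less so. With this step's own numbers the rule reads 37.5 kcal/mol plus 0.6 kcal/mol, or 38.1 kcal/mol; the calculation in the SMD model of acetonitrile gives 38.2 kcal/mol, a distance of 0.1 kcal/mol, inside the margin; with nothing added the gap would be 0.7 kcal/mol.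

How often such an estimate holds was counted on some computed cases of the class; for further cases it may hold less often.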